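`Fc1c(F)c(F)c([C@@H:4]2[CH:9]=[CH:7][CH2:8][N:1]=[N:6]2)c(F)c1F>>Fc1c(F)c(F)c(/[CH:4]=[CH:9]\[CH:7]=[CH2:8])c(F)c1F.[N:1]#[N:6]`

`C[C@H:4]1[CH:9]=[CH:7][CH2:8][N:1]=[N:6]1>>C/[CH:4]=[CH:9]\[CH:7]=[CH2:8].[N:1]#[N:6]`

The two reactions drawn here belong to one class: read from left to right, each is a retro-Diels-Alder loss of dinitrogen from a 3,6-dihydropyridazine to a diene.

The single change between the two structures is the group on C4: the pentafluorophenyl member carries a pentafluorophenyl ring there, a benzene ring with five fluorine atoms that is bonded to C4 through its remaining carbon, and the methyl member carries a methyl group. The rest of the two reactants is drawn alike. Each reactant is a six-membered ring of four carbon atoms and two nitrogen atoms, running C4, C9, C7, C8, N1, N6 and back to C4. C9 and C7 are joined by a double bond, as are N1 and N6. C8 is a methylene carbon, and C4 is a stereocentre bearing one hydrogen atom and the varied group. In both reactions two bonds of the ring break: C4-N6 and C8-N1. Of the remaining ring bonds, N1-N6 rises to a triple bond, C4-C9 rises to a double bond, C7-C8 rises to a double bond, and C9-C7 drops to a single bond. The varied group stands directly on C4, an atom of the breaking bond C4-N6. The products of each reaction are dinitrogen, made up of N1 and N6, and a diene with the chain C4, C9, C7, C8. C8 is the methylene end of that diene, and C4 carries the varied group, drawn cis to C7 across the C4-C9 double bond.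

The zero of both barriers is the reactant at its lowest located minimum; both levels are asked on one set of geometries, optimised at B3LYP-D3(BJ)/def2-SVP; a gap is called only where it is larger than 1.0 kcal/mol; the barriers are told in electronic energy, in the gas phase.

The pentafluorophenyl member's barrier stands at 12.5 kcal/mol and the methyl member's at 14.6 kcal/mol at M06-2X/def2-TZVP: the two lie 2.1 kcal/mol apart, and the pentafluorophenyl member has the lower barrier.

The barriers at ωB97M-V/def2-TZVP are 14.3 kcal/mol for the pentafluorophenyl member and 15.7 kcal/mol for the methyl member; the pentafluorophenyl member's is the lower by 1.4 kcal/mol.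

With the change of level the pentafluorophenyl member's barrier moves by +1.8 kcal/mol and the methyl member's by +1.1 kcal/mol: the gap (the methyl member's barrier less the pentafluorophenyl member's) goes from +2.1 kcal/mol to +1.4 kcal/mol and so moves by 0.7 kcal/mol.

Taking the counted pairs of the class together, 315 pairs of 253 reactions, the median size of a barrier's move is 1.1 kcal/mol, that of a gap's move 0.2 kcal/mol; 0.3 kcal/mol or less holds for eight of ten gaps; 146 of the pairs have a gap that is called at M06-2X/def2-TZVP: at ωB97M-V/def2-TZVP the order is kept in 133 of these, turned round in none and too close to call in 13; this pair is among those counted.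

Where a further pair of the class comes in, carry the gap over from M06-2X/def2-TZVP to ωB97M-V/def2-TZVP unchanged and allow 0.3 kcal/mol, which covers eight cases of ten; against a gap's 0.2 kcal/mol, a barrier's own median move is 1.1 kcal/mol: twice as much or more; what is counted is how the change of level carries through a pair, not the error of either level.

The gap of this pair moves by 0.7 kcal/mol, which lies beyond the 0.3 kcal/mol of eight in ten; the order of the two holds, with the pentafluorophenyl member the lower at M06-2X/def2-TZVP as at ωB97M-V/def2-TZVP.

How often such an estimate holds was counted on some computed cases of the class; for further cases it may hold less often.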